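The forecaster's first thought lands on the radical oxygen in this drawing: `[nH]1c2ccccc2n[c:9]1[CH2:8]c1nnc(o1)-c1ncccc1.c12c(cccc1)C([N:7](C2=O)[O:6])=O>>c1cccc(n1)-c1nnc(o1)[CH:8][c:9]1nc2ccccc2[nH]1.C1([N:7]([OH:6])C(=O)c2ccccc21)=O`. The reaction is a hydrogen atom transfer to the phthalimide N-oxyl radical. The forecaster was given the drawings, the bonds that change, the method and what was asked, and no number.

Let us read the drawing together. In the reactants C8 carries H8 and is bonded to C9 of the benzimidazole and to a carbon of the oxadiazole. O6 stands on N7 of the phthalimide oxyl. In the products the former H8 is bonded to O6.

The forecaster reasoned that the new H8-O6 bond would be fairly strong, because the carbonyl groups should destabilise the oxyl. It reasoned that C8-H8 would be doubly activated, with the radical at C8 delocalised into both rings. It expected that bond to be weaker than an ordinary benzylic one. Two polar effects should pull against each other: the oxadiazole should make C8 less hydridic toward an electrophilic oxyl, while the benzimidazole should partly compensate by donating. Delocalisation would need both rings roughly coplanar with C8. The forecaster judged that this would be only partly achieved at the saddle point, so not all of the radical stabilisation would reach the barrier. The forecaster pictured the two partners bound to each other through the benzimidazole nitrogen-hydrogen group and through their rings. Part of that binding should be given up at the saddle point, and that should raise the barrier. From all this the forecaster inferred a value for the barrier. The forecaster reasoned that an exothermic step would have a somewhat early transition state, and that the transfer would stay fairly central. It inferred from that a length for C8-H8 and a length for H8-O6.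

Now we turn to the calculation. Both energies and geometries are those of OrbMol v2, a neural network potential. The potential approximates ωB97M-V/def2-TZVPD. A small network trained on similar steps at the potential's target DFT level corrected the electronic energies. Barriers count from the complex of both partners, as gas-phase electronic energy.

How high is the climb? This step carries a 22.5 kcal/mol barrier. The blind guess of 11.0 kcal/mol for the barrier lay 11.5 kcal/mol too low. For the energy balance of the step we have a reaction energy of -2.6 kcal/mol, from start to end of the path, the products lying together as one complex. The barrier is counted from one conformer and arrangement of the partners, and a lower one is not ruled out.

Let us look at the geometry next. The bond from C8 into the benzimidazole shows a C8-C9 distance of 1.50 Å at the start of the path, a C8-C9 distance of 1.46 Å in the transition state and a C8-C9 distance of 1.40 Å at the path's end. On the oxyl side we find an N7-O6 distance of 1.25 Å at the path's reactant end, an N7-O6 distance of 1.32 Å at the saddle point and an N7-O6 distance of 1.36 Å at the path's end.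

Now the bond that breaks: we have C8-H8 measuring 1.09 Å at the path's reactant end, and then a C8-H8 distance of 1.31 Å in the transition state. The guess of 1.28 Å for C8-H8 lay 0.03 Å too short. The bond that forms shows H8-O6 measuring 0.98 Å at the product end of the path, and then an H8-O6 distance of 1.24 Å in the transition structure. The forecast of 1.24 Å for H8-O6 was right to the printed digit. The electronic energies contain no zero-point energy, while a hydrogen moves in this step. A hydrogen bond that is not drawn joins the former H8 to a ring nitrogen (two bonds from C8) at the end. The drawing leaves out a hydrogen bond from a hydrogen on nitrogen of the substrate that stays on its atom to a carbonyl oxygen of the phthalimide oxyl (two bonds from N7), present at the saddle point.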